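`CCC[N-:2]/[N+:3](C)=[N:8]/C.Cl[C:7]#[CH:1]>>CCC[N:2]1[N:3](C)[N:8](C)[C:7](Cl)=[CH:1]1`

`C/[N:8]=[N+:3](\C)[N-:2]C1CCC1.Cl[C:7]#[CH:1]>>C[N:8]1[N:3](C)[N:2](C2CCC2)[CH:1]=[C:7]1Cl`

The pair shown is made of two reactions of a single class: from left to right as drawn, a 1,3-dipolar cycloaddition of an azimine to an alkyne each time.

The one change between the two structures is the group on N2: a straight propyl chain in the propyl member, a cyclobutyl ring in the cyclobutyl member. On the left-hand side of each reaction stand two molecules. One is the azimine, a chain of three nitrogens, N2, N3 and N8, with a negative charge drawn on N2, a positive charge on N3, and a methyl group on each of N3 and N8. The other is the alkyne, with chlorine on C7 and hydrogen on C1. On the right-hand side stands one molecule, built on a ring of five atoms: N2, N3, N8, C7 and C1, with both formal charges gone. Two bonds are new in both members: N8-C7 forms and N2-C1 forms. No bond breaks as drawn. N8-N3 drops to a single bond. C7-C1, drawn triple on the left, is double on the right. The changed group sits directly on N2, one of the atoms that takes a new bond, and on the right-hand side it stands on N2 as a ring member bonded to C1 and N3.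

Lower means further towards the negative; at 1.0 kcal/mol or less apart, two reaction energies are too close to call; what is compared throughout is the electronic reaction energy in the gas phase; the four numbers rest on the structures optimised at B3LYP-D3(BJ)/def2-SVP; either member's reaction energy is a difference between the separate, relaxed molecules of the two sides: right-hand side less left-hand side.

For the reaction energy at B3LYP-D3(BJ)/def2-SVP the calculation returns -59.2 kcal/mol for the propyl member and -60.1 kcal/mol for the cyclobutyl member: too close to call, the difference being 0.9 kcal/mol.

At ωB97M-V/def2-TZVP the propyl member shows a reaction energy of -58.7 kcal/mol, the cyclobutyl member one of -60.0 kcal/mol: a difference of 1.3 kcal/mol, and the cyclobutyl member lies lower.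

The cyclobutyl member's reaction energy less the propyl member's equals the energy of an exchange on paper, in which the cyclobutyl member's reaction runs forwards and the propyl member's backwards.

Putting ωB97M-V/def2-TZVP in place of B3LYP-D3(BJ)/def2-SVP shifts the propyl member's reaction energy by +0.5 kcal/mol and the cyclobutyl member's by +0.1 kcal/mol; the difference reads -0.9 kcal/mol at B3LYP-D3(BJ)/def2-SVP and -1.3 kcal/mol at ωB97M-V/def2-TZVP and so changes by 0.4 kcal/mol.

In this class, where 570 pairs of 377 reactions are counted, the median sizes are 1.6 kcal/mol for the shift of a reaction energy and 1.1 kcal/mol for the change of a difference; in eight pairs out of ten the change stays at 2.0 kcal/mol or less; for the 447 pairs that can be ranked at B3LYP-D3(BJ)/def2-SVP, the ranking at ωB97M-V/def2-TZVP is the same in 417, reversed in 1 and too close to call in 29; this pair was itself counted.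

If a further pair from the class is to be judged, estimate the difference at ωB97M-V/def2-TZVP by the one at B3LYP-D3(BJ)/def2-SVP; eight times out of ten the two lie within 2.0 kcal/mol; in 417 of the 447 ranked pairs the lower member stays the same; the 1.1 kcal/mol of a difference compares with 1.6 kcal/mol for a reaction energy on its own: larger, though not double; agreement between the two settings is counted; the accuracy of either level is a separate matter.

This pair's own difference changes by 0.4 kcal/mol between the two settings, within the rule's 2.0 kcal/mol; no ranking can be given at B3LYP-D3(BJ)/def2-SVP; at ωB97M-V/def2-TZVP the cyclobutyl member is the lower.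

How often such an estimate holds was counted on some computed cases of the class; for further cases it may hold less often.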